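Let us start with what the forecaster could see, and what not. It had the two drawn structures, the list of bonds that change, and the method. It had no number from the calculation. You are in the same position for a moment, so look at the reactant `C/[CH:8]=[C:6](/C)[C:3](=[O:1])[NH:7]C` and the product `C[C@H:8]([C:6](C)=[C:3]=[O:1])[NH:7]C`.

What happens on paper? N7 sits on the carbonyl carbon C3 in the reactant and on C8 in the product. N7-C3 breaks and N7-C8 forms. C8 is joined to C6, and C6 to C3, so the reacting atoms N7, C3, C6 and C8 close a ring of four atoms at the transition state. C6-C8 drops to a single bond, and C3-C6 rises to a double bond. The whole event stays inside one molecule, and nothing is lost.

How did the forecaster reason from there? It reasoned that the nitrogen would have to bridge two carbons at once in that four-membered arrangement. The forecaster thought that the stabilisation of the amide would be given up on the way. It expected the product to lie high above the starting amide. The forecaster concluded that the barrier should be well above that of ordinary pericyclic processes. From the same energy argument it expected a transition state that would look like the product. The breaking bond should then already be long, and the forming bond was expected to be somewhat longer still.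

Now to the calculation, geometry first. The saddle point it gives shows 1.97 Å for N7-C8 and 1.54 Å for N7-C3 at the transition state. Where do these bonds come from and where do they go? The calculation gives N7-C3 measuring 1.37 Å at the reactant end of the path, and it gives N7-C8 measuring 1.47 Å at the product end of the path.

How far have the bonds changed? A word on terms: by bond order is meant the Wiberg bond order in the IAO basis, by charge the IAO charge, at B3LYP-D3(BJ)/def2-SVP. On that scale the calculation finds that N7-C8 has made 51% of its change in bond order at the transition state, and that N7-C3 has made 31% of its change in bond order. For the pair, the two forming and breaking bonds have made 41% of their change in bond order on average. As for the course of the path, along the path the bonds change in one stage.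

You will now want the energies, and a convention comes with them: energies are given in electronic energy at M06-2X/def2-TZVP//B3LYP-D3(BJ)/def2-SVP in the gas phase, unless something else is named, and a barrier is counted from the minimum at the reactant end of the path. How high is the climb? The calculation gives a barrier of 61.5 kcal/mol in electronic energy above the minimum at the reactant end of the path at M06-2X/def2-TZVP//B3LYP-D3(BJ)/def2-SVP in the gas phase. And where does the path end? The calculation gives a reaction energy of 25.6 kcal/mol in electronic energy between the minima at the two ends of the path at M06-2X/def2-TZVP//B3LYP-D3(BJ)/def2-SVP in the gas phase.

That leaves the verdicts, guess by guess. On the energy, the blind forecast of 62.0 kcal/mol for the barrier in electronic energy above the minimum at the reactant end of the path at M06-2X/def2-TZVP//B3LYP-D3(BJ)/def2-SVP in the gas phase came out 0.5 kcal/mol too high, which counts as a hit. On the forming bond, the blind forecast of 2.05 Å for N7-C8 at the transition state came out 0.08 Å too long, which counts as a hit. On the breaking bond, the forecast of 1.95 Å for N7-C3 came out 0.41 Å too long. On the place of the saddle point along the path, the blind forecast that the transition state would be late does not hold: the saddle point is central.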